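The first reaction is `C[C:7](=O)[N:13](C)[O:12][NH2:11]>>[H]/[N:11]=[O+:12]/[N-:13]C.C[CH:7]=O`, and the second reaction is `C[C:10](C)(C)[C:2](=[O:4])[C:6](=O)NN>>[O+:4]#[C-:2].C[C:10](C)(C)[C:6](=O)NN`. Comparing the break-up of the acetamide that gives acetaldehyde with the loss of carbon monoxide from the keto hydrazide, which has the higher barrier in electronic energy, which in free energy, and how far apart do the two stand in each?

I read both the way I read any scheme: what is attached to what, then what has moved. Take the starting material of the first reaction, `C[C:7](=O)[N:13](C)[O:12][NH2:11]`. It is an acetamide with an unusual nitrogen. C7 is the carbonyl carbon of the acetyl group, and it is bonded to N13. N13 carries a methyl group and also O12, and O12 in turn carries the amino nitrogen N11. That makes a chain of nitrogen, oxygen and nitrogen hanging off the carbonyl group. The hydrogens sit on the two methyl groups and on N11, and H11 is one of the pair on N11.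

One bond forms here and two break. H11 leaves its nitrogen: N11-H11 breaks. The same hydrogen lands on the carbonyl carbon: C7-H11 forms. The amide bond N13-C7 breaks. The reacting atoms C7, H11, N11, O12 and N13 form a ring of five atoms at the saddle point. What comes out at the carbon end is acetaldehyde, `C[CH:7]=O`, where C7 bears the former H11 in place of N13. The nitrogen-oxygen chain ends up as `[H]/[N:11]=[O+:12]/[N-:13]C`, with one hydrogen on N11 and the methyl group on N13. N11-O12 rises to a double bond, and the drawing puts a formal plus on O12 and a formal minus on N13. The acetyl group has left the nitrogen altogether.

The starting material of the second reaction, `C[C:10](C)(C)[C:2](=[O:4])[C:6](=O)NN`, is a keto hydrazide. A tert-butyl group, attached through its central carbon C10, sits on the ketone carbon C2, which bears O4. C2 is bonded directly to C6, the carbonyl carbon of the hydrazide, and C6 carries the nitrogen-nitrogen unit. The hydrogens sit on the three methyl groups of the tert-butyl group and on the two nitrogens.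

Here too one bond forms and two break. C10-C2 breaks, C2-C6 breaks and C10-C6 forms, which takes the ketone carbon out from between the tert-butyl group and the hydrazide carbonyl. At the saddle point three of the four named atoms form a ring, and a bond that changes lies outside that ring. The tert-butyl group ends on C6 in `CC(C)(C)C(=O)NN`, a hydrazide with one carbonyl group where the starting material had two. C2 and O4 leave as carbon monoxide, `[C-]#[O+]`, drawn with a triple bond and a formal charge on each atom.

Laid next to each other, the drawings share some features. Each starting material has a carbonyl group bonded to nitrogen and an amino group at the end of its chain. Each reaction cuts a bond at a carbonyl carbon and hands that carbon a new partner: a hydrogen in the first reaction, a tert-butyl group in the second reaction. The differences are just as plain. The first reaction's starting material has an oxygen between its two nitrogens, while the second's has its two nitrogens bonded directly. The first has one carbonyl group and the second has two. The hydrogens of the second reaction stay where they are in the drawing from start to end.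

Put side by side, in the first reaction a hydrogen is among the atoms whose bonds form or break, in the second reaction none is; both start from one molecule and end as more than one; the two are paired because their electronic barriers lie within 5.0 kcal/mol, their heavy atoms within three, they share no molecule and are not of one class.

All barriers here stand at ωB97M-V/def2-TZVP on geometries from B3LYP-D3(BJ)/def2-SVP in the gas phase; each barrier is counted from the minimum at the reactant end of the path. Zero-point and thermal terms come from a frequency calculation at B3LYP-D3(BJ)/def2-SVP, at 298.15 K.

The first reaction's barrier in kcal/mol: electronic energy 84.8; with zero-point energy 80.0; enthalpy 79.9; free energy (harmonic, 1 atm) 79.6; free energy (low modes after Grimme, 1 M) 79.8.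

From electronic energy to free energy, the second reaction's barrier in kcal/mol reads 80.4 (electronic energy), 77.3 (zero-point energy added), 77.4 (enthalpy), 77.0 (free energy, harmonic, 1 atm), 77.2 (free energy, low modes after Grimme, 1 M).

A move of the standard state from 1 atm to 1 M changes neither free-energy barrier: one species goes in and one saddle point comes out in each reaction. Apart from the standard state, the last step moves the first reaction's barrier by +0.2 and the second's by +0.2 kcal/mol: the low modes' treatment after Grimme.

In electronic energy the first reaction's barrier is the higher by 4.4 kcal/mol, in free energy (low modes after Grimme, 1 M) by 2.6 kcal/mol: the gap has shrunk by 1.8 kcal/mol.

Zero-point energy changes the first reaction's barrier less the second's by -1.7, the step to enthalpy by -0.2, the step to free energy by +0.1 and the last step by 0.0 kcal/mol; a plus raises the first reaction's barrier against the second's.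

No other step moves the gap as far as zero-point energy does; that step leads in 81 of every 100 pairs of this kind (a hydrogen at the changing bonds in one reaction alone; both from one molecule to more than one) chosen as this one is, computed alike, in which one step leads at all.

With zero-point energy the first reaction's barrier changes by -4.8 and the second reaction's by -3.1 kcal/mol: the lower step is the first reaction's.

N11-H11 sits at the open end of the drawn chain of N13, O12 and N11, on the terminal nitrogen.

Counted off the drawings, the first reaction has eight bonds to hydrogen at its start and the second twelve.

The first reaction has eight modes above 2,500 cm-1 in the reactant and seven at the saddle point; the second has twelve and twelve; in both the first count equals the number of bonds to hydrogen atoms; N11-H11, the one bond to hydrogen that breaks in the first reaction, stands beside one such mode that is missing at its saddle point; the second reaction has no bond to hydrogen that breaks and keeps every such mode.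

The first reaction's zero-point step has -5.2 from the modes above 2,500 cm-1 and +0.4 kcal/mol from all other modes together, the second's -0.4 and -2.7 kcal/mol: the part of the modes above 2,500 cm-1 is the lower in the first reaction.

In this pair, as in 82 of 100 of its kind, the lower zero-point step is that of the reaction with a hydrogen among the atoms whose bonds form or break; here every pair of the kind is counted, whichever step leads, and only the two zero-point steps are compared.

The modes above 2,500 cm-1 are the stretches of the bonds to hydrogen; in the first reaction the hydrogen whose bond breaks has no such stretch at the saddle point, and that stretch's zero-point energy comes off the barrier; the modes above 2,500 cm-1 put 4.8 kcal/mol between the two zero-point steps, and all other modes together close 3.1 kcal/mol of that gap again.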